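`CC[C:5](/[CH:4]=[N:1]/c1cccc(F)c1)=[N+:3]=[N-:2]`

Student: What happens to this diazo compound with an imine right beside it, and how high is the barrier on the way?

Tutor: Let us take the groups on the reacting atoms in turn. C5 carries an ethyl group and is doubly bonded to N3, which is bonded in turn to the terminal nitrogen, N2. The formal positive charge stands on N3 and the formal negative charge on N2. Beside C5 sits C4, which bears one hydrogen and is doubly bonded to N1. N1 carries a phenyl ring with a fluorine meta to the nitrogen. With labels on the reacting atoms, the step is written `CC[C:5](/[CH:4]=[N:1]/c1cccc(F)c1)=[N+:3]=[N-:2]>>CC[c:5]1[cH:4][n:1](-c2cccc(F)c2)[n:2][n:3]1`.

The step drawn here, read from left to right, is a ring closure of an alpha-diazoimine to a 1,2,3-triazole.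

Compare the two sides. N1 and N2 share no bond on the left and are bonded on the right, so a ring closes. The new bond is N1-N2, between the imine nitrogen and the terminal nitrogen of the diazo unit. The ring runs from C5 through C4, N1, N2 and N3 and back to C5. The triazole as drawn is a ring of five atoms, and it is drawn with no formal charges. The ethyl group stays on C5, the hydrogen stays on C4, and the aryl ring stays on N1, while N2 and N3 carry no substituent.

Now for the numbers: what follows is electronic energy at B3LYP-D3(BJ)/def2-SVP in the gas phase, with each barrier counted from the minimum at the reactant end of the path, wherever nothing else is named. Also, by bond order is meant the Wiberg bond order in the IAO basis.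

How far apart are N1 and N2 partway up the climb? The point at 25% of the stretch of the path in which the bonds change has an electronic energy at B3LYP-D3(BJ)/def2-SVP in the gas phase of 7.0 kcal/mol above the minimum at the reactant end of the path, with 2.34 Å for N1-N2 (bond order 0.27).

Where does the transition state lie? The transition state comes at 29% of the stretch of the path in which the bonds change.

And how far has the bond change come there? Judged by how far the bond change has come at the transition state, 20% (under 40% early, over 60% late), the transition state is early; the per cent of the stretch says where it lies on the way, which is another measure.

How high is the barrier? The climb comes out as a barrier of 7.1 kcal/mol at B3LYP-D3(BJ)/def2-SVP in the gas phase, in electronic energy, above the minimum at the reactant end of the path, next to a barrier of 9.2 kcal/mol at ωB97M-V/def2-TZVP//B3LYP-D3(BJ)/def2-SVP in the gas phase, in electronic energy, above the minimum at the reactant end of the path.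

Along the path the bonds change in one stage.

Where along the stretch does the change in N1-N2 reach its midpoint? N1-N2 has made half of its change by 62% of the stretch of the path in which the bonds change.

What has become of N1-N2 on the far side of the barrier? The point at 98% of the stretch of the path in which the bonds change has an electronic energy at B3LYP-D3(BJ)/def2-SVP in the gas phase of 12.0 kcal/mol below the minimum at the reactant end of the path, with 1.44 Å for N1-N2 (bond order 1.13).

The point at 98% of that stretch is not the path's end: its energy stands 8.0 kcal/mol above the minimum at the product end of the path. The step as drawn has a -20.0 kcal/mol reaction energy at B3LYP-D3(BJ)/def2-SVP in the gas phase, in electronic energy, between the minima at the two ends of the path.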